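Two bonds form and one breaks in `C[C:5]#[CH:8].N#CCO[BH:4]OCC#N>>C[C:5](=[CH2:8])[B:4](OCC#N)OCC#N`: C5-B4 forms, C8-H4 forms, B4-H4 breaks. The step drawn here, read from left to right, is a hydroboration of an alkyne by a free monomeric borane, boron and hydrogen adding to one side over four centres. Partner A is `[CH:8]#[C:5]C`, which bears C5 and C8, and partner B is `N#CCO[BH:4]OCC#N`, which bears B4 and H4.

I read the groups on the reacting atoms next. C5 carries the methyl group. C8 is the end carbon and carries one hydrogen of its own. On the left, C5 and C8 share a triple bond. On the right, they share a double bond. B4 carries H4 and two oxygens. Each oxygen leads to a methylene group and then a cyano group. In the product, B4 sits on C5, the carbon with the methyl group, and the former H4 sits on C8, so C8 ends up with two hydrogens.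

Now I have my questions. Where do the three bonds stand at the saddle point? Which new bond moves first? Which partner gives electrons? What does the climb cost?

I start with geometry. The optimised structure has C5-B4 at 1.76 Å and C8-H4 at 1.72 Å and B4-H4 at 1.26 Å at the transition state. For comparison I take B4-H4 measuring 1.20 Å at the reactant end of the path. On the other side I take C5-B4 measuring 1.57 Å at the product end of the path and C8-H4 measuring 1.10 Å.

Distances are one gauge, and I want a second. The bond orders are of Wiberg's kind, in the IAO basis and the charges are IAO charges, at B3LYP-D3(BJ)/def2-SVP. C5-B4 has covered 57% of the way to its product bond order at the transition state. C8-H4 has covered 17% of the way to its product bond order, and B4-H4 has covered 26% of the way to its product bond order. Along the path C5-B4 changes before C8-H4. Along the path the bonds change in one stage.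

What about the link between C5 and C8? The saddle point has a bond order of 2.22 for C5-C8 at the transition state.

Where does this point lie between the two ends? The three forming and breaking bonds have made 34% of their change in bond order on average, and the transition state is early.

And what moves in the motion across the saddle? The structure has a single imaginary frequency of 543i cm-1. C8-H4 makes up 80% of the stretching of the three forming and breaking bonds in the imaginary mode.

Next I follow the electrons. Which way do they go as the partners meet? Partner A has given up 0.27 e of charge at the transition state, and partner B has taken up 0.27 e of charge at the transition state.

Energies come next. The level is ωB97M-V/def2-TZVP//B3LYP-D3(BJ)/def2-SVP in the gas phase, the energies are given in free energy (harmonic, 1 atm) and a barrier is counted from the separated molecules, unless something else is named.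

What does it cost to bend each partner into shape? In the calculation, the electronic distortion energy of partner A at B3LYP-D3(BJ)/def2-SVP in the gas phase, 8.5 kcal/mol, is smaller than that of partner B, 40.0 kcal/mol. What do the bent partners give back when they meet? Here the calculation has an electronic interaction energy of -25.7 kcal/mol between the two distorted partners at the transition state at B3LYP-D3(BJ)/def2-SVP in the gas phase.

How high is the pass? The computed step carries a 37.2 kcal/mol barrier in free energy (harmonic, 1 atm) above the separated molecules at ωB97M-V/def2-TZVP//B3LYP-D3(BJ)/def2-SVP in the gas phase.

Where does the step end? For the two sides, the calculation has a reaction energy that comes to -30.5 kcal/mol in free energy (harmonic, 1 atm) between the separate, relaxed molecules of the two sides at ωB97M-V/def2-TZVP//B3LYP-D3(BJ)/def2-SVP in the gas phase.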